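`C[C@H](O)CN1CCN(c2ccc(Nc3ncc4c[cH:3][c:6](-[c:10]5[c:1]([N:7](S(C)(=O)=O)[CH3:8])ccc[cH:9]5)[n:11]4[n:2]3)cc2F)CC1`

How high is the barrier when the two rings joined at C6-C10 swing past each other?

`C[C@H](O)CN1CCN(c2ccc(Nc3ncc4c[cH:3][c:6](-[c:10]5[c:1]([N:7](S(C)(=O)=O)[CH3:8])ccc[cH:9]5)[n:11]4[n:2]3)cc2F)CC1`

The drawing shows a fused bicycle of a five-membered and a six-membered ring, sharing N11 at the fusion, with N2 beside it in the six-membered part. C6 sits in the five-membered part and carries a phenyl ring through C10. The sulfonamide nitrogen N7 carries methyl C8 and a methanesulfonyl group. The far side of the bicycle holds an amino link to a fluorinated benzene ring, and that ring ends in a piperazine with a hydroxypropyl arm. The moving part is the bond C6-C10. What happens here is a biaryl-type turn through the plane. Around C6-C10, C3 bears a hydrogen, N11 belongs to a fused ring, C9 bears a hydrogen and C1 bears a nitrogen substituent. Going through the plane brings N11 past C9 and C3 past C1. The group joined through C1-N7 turns along with it. Only this passage was computed, not the one that brings N11 past C1.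

The forecast began from the phenyl ring, where the sulfonamide nitrogen N7 looked like the main obstacle and H9 a minor one. In the flat form it pictured N7 pressed against H3, and it took this as the principal clash, eased a little by the five-membered ring, whose exocyclic bonds splay outward and give more room than a six-membered partner would. It reasoned that the sulfonamide could hold its plane roughly perpendicular to the phenyl ring, with methyl C8 and the sulfonyl group above and below, yet those groups would still crowd the edge of the five-membered ring, forcing the C1-C10-C6 angle open and buckling the rings a little. On the other edge it judged the contact of H9 with N11 and N2 mild, perhaps partly offset by a weak attraction to the in-plane lone pair of N2. Conjugation lost in the twisted start seemed modest, so it expected the flat form to gain a little electronic stabilisation and pay mainly in steric strain. That led it to a barrier typical of a substantial ortho group against a hydrogen, raised somewhat by the branched nitrogen. For the starting geometry it settled on a strong twist short of a right angle, keeping some conjugation while clearing the sulfonamide.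

All of this is for the gas phase, in electronic energy, with barriers taken from the minimum where the turn starts. Structures and energies are those of the neural network potential OrbMol v2, which imitates ωB97M-V/def2-TZVPD; only one starting conformer was followed. Start and end differ by 0.4 kcal/mol and count as level. The calculation gives a barrier of 4.1 kcal/mol. For the barrier the guess was 10.0 kcal/mol, 5.9 kcal/mol too high. The twist of one ring against the other goes from about 50° in the first minimum to 1° at the transition state and to about 50° in the second minimum. The forecast of 60° for the twist at the start was about 10° too wide. The dihedral angle N11-C6-C10-C1 is 178° at the transition state. N2···H9 closes to 2.09 Å at the transition state. At the transition state H3···N7 is down to 2.29 Å. At the transition state the angle N11-C6-C10 comes to 125°; it is 122° in the first minimum and 123° in the second minimum. At the transition state C6-C10 comes to 1.48 Å; it is 1.47 Å in the first minimum and 1.47 Å in the second minimum.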